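How high is the barrier of the step `COC(=O)C[N+:4](=[CH2:7])[O-:1].Cl[C:2]#[CH:9]>>COC(=O)C[N:4]1[CH2:7][CH:9]=[C:2](Cl)[O:1]1` at each of the three levels of theory calculated for it?

The ring of atoms in which the bonds change has five members at the saddle point: O1, N4, C7, C9 and C2. In `[CH2:7]=[N+:4]([O-:1])CC(=O)OC`, the positively charged N4 carries a double bond to the methylene carbon C7 and a single bond to the negatively charged O1, and it also bears the chain with the ester group. In `[CH:9]#[C:2]Cl`, C2 carries the chlorine and C9 the hydrogen, and a triple bond joins these two carbons. Two bonds form: C7-C9 and O1-C2. C7-N4 drops to a single bond, and C9-C2 stands as a double bond in `COC(=O)C[N:4]1[CH2:7][CH:9]=[C:2](Cl)[O:1]1`, with the chlorine still on C2. The step drawn here, read from left to right, is a 1,3-dipolar cycloaddition of a nitrone to an alkyne.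

The drawings leave the energies open. How high is the barrier at the level of the geometries, and how large is the reaction energy there? What becomes of both numbers when the basis set alone changes, and what when functional and basis set change at once?

The saddle point and the minima on both sides were optimised at B3LYP-D3(BJ)/def2-SVP in gas phase; each other level is a single point on those structures. The level is B3LYP-D3(BJ)/def2-SVP in the gas phase, the energies are given in electronic energy and a barrier is counted from the separated molecules, unless something else is named.

The level of the geometries comes first. The calculation gives a barrier that comes to 5.6 kcal/mol in electronic energy above the separated molecules at B3LYP-D3(BJ)/def2-SVP in the gas phase. For the step as a whole it gives a reaction energy of -58.6 kcal/mol in electronic energy between the separate, relaxed molecules of the two sides at B3LYP-D3(BJ)/def2-SVP in the gas phase.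

The next level keeps the functional and takes another basis set. On those geometries the calculation yields a barrier that comes to 4.2 kcal/mol in electronic energy above the separated molecules at B3LYP-D3(BJ)/6-31G(d)//B3LYP-D3(BJ)/def2-SVP in the gas phase. From B3LYP-D3(BJ)/def2-SVP to B3LYP-D3(BJ)/6-31G(d)//B3LYP-D3(BJ)/def2-SVP the barrier, counted from the separated molecules, falls by 1.4 kcal/mol; both barriers are in electronic energy in the gas phase. The step as a whole then carries a reaction energy of -62.4 kcal/mol in electronic energy between the separate, relaxed molecules of the two sides at B3LYP-D3(BJ)/6-31G(d)//B3LYP-D3(BJ)/def2-SVP in the gas phase.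

Last comes a level with another functional and another basis set. Here, on the same geometries, the calculation yields a barrier that comes to 11.0 kcal/mol in electronic energy above the separated molecules at ωB97X-D/6-311+G(d,p)//B3LYP-D3(BJ)/def2-SVP in the gas phase. From B3LYP-D3(BJ)/def2-SVP to ωB97X-D/6-311+G(d,p)//B3LYP-D3(BJ)/def2-SVP the barrier, counted from the separated molecules, rises by 5.4 kcal/mol; both barriers are in electronic energy in the gas phase. For the step as a whole, the same geometries arrive at a reaction energy of -57.7 kcal/mol in electronic energy between the separate, relaxed molecules of the two sides at ωB97X-D/6-311+G(d,p)//B3LYP-D3(BJ)/def2-SVP in the gas phase.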